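On seeing `C[C:9][O:3]C.C[SiH:1](C)C1CC1>>C[C@H:9]([O:3]C)[Si:1](C)(C)C1CC1`, the forecaster reasoned that O3 would feed a lone pair into the empty orbital of the carbene carbon C9. The step drawn here, read from left to right, is an insertion of a singlet carbene into the Si-H bond of a hydrosilane. Partner A is `C[C:9][O:3]C`, which bears O3 and C9, and partner B is `C[SiH:1](C)C1CC1`, which bears Si1 and H1. As drawn, C9 holds a methyl group and O3, and O3 holds a second methyl group. Si1 holds two methyl groups, a three-membered ring and H1. In the product, C9 holds both Si1 and the former H1: C9-Si1 and C9-H1 form, and Si1-H1 breaks.

The forecaster reasoned that the donation from O3 would make C9 less electrophilic and lift the barrier. It reasoned that one alkoxy group would still leave C9 electrophilic enough for a silane to react readily. The forecaster judged the silicon-hydrogen bond of partner B to be weak and polarisable. It pictured H1 as hydridic, with an electron pair that should pass easily into the empty orbital on C9. The forecaster expected the alkyl groups on Si1 to ease the hydride transfer by releasing electrons. The forecaster concluded that the barrier would stand above the separated molecules. The forecaster reasoned that the step would release a great deal of energy, since two strong bonds would form at the cost of one weaker bond. An early transition state should therefore follow. At that point C9-H1 should still be long, and C9-Si1 should still be far from its product length.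

What follows is electronic energy at B3LYP-D3(BJ)/def2-TZVP on geometries from B3LYP-D3(BJ)/def2-SVP in the gas phase wherever nothing else is named, with each barrier counted from the separated molecules. For the conversion of the two partners into `CO[C@@H](C)[Si](C)(C)C1CC1`, the calculation gives a reaction energy in electronic energy between the separate, relaxed molecules of the two sides at B3LYP-D3(BJ)/def2-TZVP//B3LYP-D3(BJ)/def2-SVP in the gas phase that comes to -71.2 kcal/mol. Between the two ends of the step lies a saddle point with a single imaginary frequency of 120i cm-1. The climb to that saddle point comes to a 4.1 kcal/mol barrier in electronic energy above the complex of the two partners at B3LYP-D3(BJ)/def2-TZVP//B3LYP-D3(BJ)/def2-SVP in the gas phase. The second figure for the same saddle point is a -0.3 kcal/mol barrier in electronic energy above the separated molecules at B3LYP-D3(BJ)/def2-TZVP//B3LYP-D3(BJ)/def2-SVP in the gas phase. The blind forecast of 7.0 kcal/mol for the barrier in electronic energy above the separated molecules at B3LYP-D3(BJ)/def2-TZVP//B3LYP-D3(BJ)/def2-SVP in the gas phase was 7.3 kcal/mol too high. Counted from the separated molecules this barrier is negative: the two first bind to a complex 4.4 kcal/mol below them, and the saddle point still lies below where they started.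

The next question is how the two partners share the work of reaching the saddle point. The electronic distortion energy of partner A at B3LYP-D3(BJ)/def2-SVP in the gas phase, 0.6 kcal/mol, is smaller than that of partner B, 6.6 kcal/mol. Against these costs stands an electronic interaction energy of -9.7 kcal/mol between the two distorted partners at the transition state at B3LYP-D3(BJ)/def2-SVP in the gas phase. The frontier orbitals of the two partners come next, and here the gap from the HOMO of partner B to the LUMO of partner A at B3LYP-D3(BJ)/def2-SVP, 6.8 eV, is larger than the gap from the HOMO of partner A to the LUMO of partner B at B3LYP-D3(BJ)/def2-SVP, 6.5 eV.

Then the geometry of the saddle point. The path closes on a C9-Si1 distance of 1.91 Å at the product end of the path, and the optimised structure at the saddle point has a C9-Si1 distance of 2.43 Å at the transition state. The forecast of 2.55 Å for C9-Si1 was 0.12 Å too long, which counts as a hit. The other new bond closes on a C9-H1 distance of 1.11 Å at the product end of the path, and the saddle point has a C9-H1 distance of 2.07 Å at the transition state. The forecast of 1.65 Å for C9-H1 was 0.42 Å too short. The bond that breaks starts from an Si1-H1 distance of 1.50 Å at the reactant end of the path and stands at an Si1-H1 distance of 1.53 Å at the transition state.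

How far each bond has come is a matter of bond orders, and charges are IAO charges and bond orders are Wiberg bond orders in the IAO basis, at B3LYP-D3(BJ)/def2-SVP. The computed structure has C9-Si1 with a bond order of 0.27 at the transition state, C9-H1 with a bond order of 0.13 and Si1-H1 with a bond order of 0.77. Beside these stands C9-O3 with a bond order of 1.39. As for the motion across the saddle point, of the stretching of the three forming and breaking bonds in the imaginary mode, C9-Si1 makes up 71%. In progress along the path, C9-Si1 stands at 32% of its change in bond order at the transition state, and C9-H1 stands at 14% of its change in bond order. For the bond that breaks, Si1-H1 stands at 15% of its change in bond order. The three forming and breaking bonds have made 20% of their change in bond order on average. The blind forecast that the transition state would be early holds: this is an early transition state.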